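In `C[CH:1]=[N+:9]=[N-:2].c1coc(C[C:7]#[CH:4])n1>>C[C@@H:1]1[N:9]=[N:2][CH:4]=[C:7]1Cc1ncco1`, a methyl group and a hydrogen sit on C1 of the diazo unit, a methylene group carrying the oxazole ring sits on C7 of the alkyne, and C4 bears a hydrogen. As drawn, from left to right, this step is a 1,3-dipolar cycloaddition of a diazo compound to an alkyne. Two bonds form, C1-C7 and N2-C4, and the product ring holds C1, N9, N2, C4 and C7.

What should one look for from these structures alone? The forecaster judged the alkyne to be unactivated and the oxazole too remote to conjugate. The forecaster reasoned that the methyl group on C1 should help nucleophilic attack. The forecaster expected the groups on C1 and C7 to add to the barrier by sitting next to each other. The forecaster reasoned that turning a triple bond and a diazo group into two sigma bonds and a ring should be strongly exothermic. The forecaster reasoned that bare electronic energies should make the reaction energy more negative still.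

How high is the climb? What follows is electronic energy at ωB97M-V/def2-TZVP on geometries from B3LYP-D3(BJ)/def2-SVP in the gas phase, with each barrier counted from the separated molecules, wherever nothing else is named. The calculation arrives at a 12.6 kcal/mol barrier in electronic energy above the separated molecules at ωB97M-V/def2-TZVP//B3LYP-D3(BJ)/def2-SVP in the gas phase. On that climb, the blind forecast of 18.0 kcal/mol for the barrier in electronic energy above the separated molecules at ωB97M-V/def2-TZVP//B3LYP-D3(BJ)/def2-SVP in the gas phase proved 5.4 kcal/mol too high.

What does the kind of energy do to this number? The zero-point term brings a 14.0 kcal/mol barrier in electronic energy with zero-point energy above the separated molecules at ωB97M-V/def2-TZVP//B3LYP-D3(BJ)/def2-SVP in the gas phase. Enthalpy comes to a 13.3 kcal/mol barrier in enthalpy above the separated molecules at ωB97M-V/def2-TZVP//B3LYP-D3(BJ)/def2-SVP in the gas phase. Free energy comes next, with a 26.8 kcal/mol barrier in free energy (harmonic, 1 atm) above the separated molecules at ωB97M-V/def2-TZVP//B3LYP-D3(BJ)/def2-SVP in the gas phase. Grimme's treatment of the low modes brings a 27.2 kcal/mol barrier in free energy (low modes after Grimme, 1 atm) above the separated molecules at ωB97M-V/def2-TZVP//B3LYP-D3(BJ)/def2-SVP in the gas phase. The standard state of a dissolved species fixes the concentration at which its free energy is counted, a set molarity in place of a set gas pressure. On that footing the harmonic value is a 24.9 kcal/mol barrier in free energy (harmonic, 1 M) above the separated molecules at ωB97M-V/def2-TZVP//B3LYP-D3(BJ)/def2-SVP in the gas phase. The low modes after Grimme then yield a 25.3 kcal/mol barrier in free energy (low modes after Grimme, 1 M) above the separated molecules at ωB97M-V/def2-TZVP//B3LYP-D3(BJ)/def2-SVP in the gas phase.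

What does the level of theory do on the same geometries? With the saddle point and the minima on both sides kept as optimised at B3LYP-D3(BJ)/def2-SVP, the barrier in electronic energy above the separated molecules in the gas phase comes to 8.7 kcal/mol at B3LYP-D3(BJ)/def2-SVP, 11.8 kcal/mol at M06-2X/6-311+G(d,p), 14.0 kcal/mol at M06-2X/def2-TZVP, 14.5 kcal/mol at ωB97X-D/def2-TZVP and 12.6 kcal/mol at ωB97M-V/def2-TZVP. Against the level of the geometries, from B3LYP-D3(BJ)/def2-SVP to M06-2X/6-311+G(d,p)//B3LYP-D3(BJ)/def2-SVP the barrier, counted from the separated molecules, rises by 3.1 kcal/mol; both barriers are in electronic energy in the gas phase. With the second basis set for that functional, from B3LYP-D3(BJ)/def2-SVP to M06-2X/def2-TZVP//B3LYP-D3(BJ)/def2-SVP the barrier, counted from the separated molecules, rises by 5.3 kcal/mol; both barriers are in electronic energy in the gas phase. For the remaining functional, from B3LYP-D3(BJ)/def2-SVP to ωB97X-D/def2-TZVP//B3LYP-D3(BJ)/def2-SVP the barrier, counted from the separated molecules, rises by 5.8 kcal/mol; both barriers are in electronic energy in the gas phase.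

And the medium? Going from the gas phase to a conductor-like polarizable continuum model of acetonitrile at B3LYP-D3(BJ)/def2-SVP, in electronic energy, raises the barrier, counted from the separated molecules, by 2.3 kcal/mol. With the second model of that solvent, going from the gas phase to the SMD (solvation model based on density) continuum model of acetonitrile at B3LYP-D3(BJ)/def2-SVP, in electronic energy, raises the barrier, counted from the separated molecules, by 1.8 kcal/mol. For the other solvent, going from the gas phase to a conductor-like polarizable continuum model of toluene at B3LYP-D3(BJ)/def2-SVP, in electronic energy, raises the barrier, counted from the separated molecules, by 1.3 kcal/mol. Its second model completes the set: going from the gas phase to the SMD (solvation model based on density) continuum model of toluene at B3LYP-D3(BJ)/def2-SVP, in electronic energy, moves the barrier, counted from the separated molecules, by 1.0 kcal/mol: the two values count as about the same.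

Where does the step lead? The geometry level has a reaction energy of -51.4 kcal/mol in electronic energy between the minima at the two ends of the path at B3LYP-D3(BJ)/def2-SVP in the gas phase. The path ends with a reaction energy of -55.0 kcal/mol in electronic energy between the minima at the two ends of the path at ωB97M-V/def2-TZVP//B3LYP-D3(BJ)/def2-SVP in the gas phase. The two sides show a reaction energy of -60.4 kcal/mol in electronic energy between the separate, relaxed molecules of the two sides at ωB97M-V/def2-TZVP//B3LYP-D3(BJ)/def2-SVP in the gas phase. The blind forecast of -45.0 kcal/mol for the reaction energy in electronic energy between the separate, relaxed molecules of the two sides at ωB97M-V/def2-TZVP//B3LYP-D3(BJ)/def2-SVP in the gas phase proved 15.4 kcal/mol too high.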